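`C[C:4]1([CH3:3])N[CH:9]=[C:7](O)[NH:2]1`

C3-C9 has to be made and C4-C3 has to be broken in the step `C[C:4]1([CH3:3])N[CH:9]=[C:7](O)[NH:2]1>>C[C-:4]1N[C@@H:9]([CH3:3])[C:7](O)=[NH+:2]1`. A class here gathers steps in which the same bonds change; in this step a carbon-carbon bond forms, a carbon-carbon bond breaks, a carbon-nitrogen single bond becomes a double bond and a carbon-carbon double bond becomes a single bond; its fellow members are steps that start from one molecule, from a public data set, recomputed here. Of a structure only the changing bonds, and which of them have an atom in common, decide on membership; 9 non-hydrogen atoms is the largest member's size.

The reactant is a neutral five-membered ring of three carbons and two nitrogens: C4, an unlabelled ring nitrogen bearing a hydrogen, C9, C7 and N2. C4 is the saturated ring carbon between the two nitrogens and bears two methyl groups, of which the one with carbon C3 is the group that reacts. C9 bears one hydrogen and is joined by a double bond to C7, which bears a hydroxyl group. N2 bears a hydrogen and links C7 to C4. The methyl group of C3 passes from C4 to C9, a shift between two ring atoms that are not neighbours: the unlabelled nitrogen stands between them. C7-C9 drops to a single bond. In the product C9 is a saturated stereocentre bearing C3 and a hydrogen, C4 bears the remaining methyl group and a formal negative charge, and N2 bears a formal positive charge and a double bond to C7.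

The geometries come from B3LYP-D3(BJ)/def2-SVP; the barriers, electronic energies in the gas phase, count from the minimum at the reactant end of the path. This step's barrier is 80.0 kcal/mol at B3LYP/def2-SVP and 80.1 kcal/mol at B3LYP-D3(BJ)/def2-SVP: it moves by +0.1 kcal/mol. For that change the class's median is -1.1 kcal/mol over 38 steps computed alike; eight of ten lie between -2.3 kcal/mol and +0.2 kcal/mol; this step lies inside that span. A median move of -1.1 kcal/mol is less than the scatter around it: the allowance counts for more than the median; what carries over to a next step computed alike is the barrier at B3LYP/def2-SVP plus the class's median, with an allowance of 1.3 kcal/mol, as an estimate of the barrier at B3LYP-D3(BJ)/def2-SVP: eight of ten or more of the counted steps lay inside. This step's own barriers, 80.0 kcal/mol at B3LYP/def2-SVP and 80.1 kcal/mol at B3LYP-D3(BJ)/def2-SVP, differ by 0.1 kcal/mol; adding the median gives 78.9 kcal/mol and leaves 1.2 kcal/mol: within the allowance; for this one step adding the median widens the miss. The 38 steps counted include this step.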